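`CC(C)[BH-:1](C(C)C)[N+:7](C)=[CH2:8]`

Reading the drawing, two isopropyl groups sit on boron B1 beside its one hydrogen, H1, and a methyl group sits on nitrogen N7 beside the methylene end, C8: `CC(C)[BH-:1](C(C)C)[N+:7](C)=[CH2:8]>>CC(C)[B:1](C(C)C)[N:7](C)[CH3:8]`. The step drawn here, read from left to right, is a hydride shift from boron to carbon in the Lewis adduct of a borane and an imine. The step starts from the Lewis adduct of the borane and the imine, and the B-N bond stays; the saddle point and the path are computed here for that adduct alone, in the gas phase.

The molecule on the left is one species with both halves joined through nitrogen and boron. It carries two formal charges: B1 is drawn negative and N7 positive, and the molecule as a whole is neutral. B1 has four bonds here. C8 is the carbon of the imine half, drawn with two hydrogens and a double bond to N7.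

The molecule on the right is an aminoborane, drawn with no formal charges at all. B1 has three bonds on this side, and N7 has three as well.

One bond is new on the product side, H1-C8, and it joins the hydrogen from boron to the methylene carbon. One bond is gone from the reactant side, B1-H1. C8-N7 drops to a single bond. C8 now has three hydrogens, and this turns the methylene end into a methyl group on N7. The nitrogen in the product therefore bears two methyl groups, and the group on boron is a dimethylamino group.

The geometries, the harmonic frequencies and the energies all come from one level, B3LYP-D3(BJ)/def2-SVP in the gas phase; in this class one molecule becomes another; for both reaction energies the reactant side's energy is taken off the product side's: a difference between the reactant and the product, each at its lowest located minimum. This step's reaction energy: -30.4 kcal/mol in electronic energy, -28.8 kcal/mol with zero-point energy; the correction is +1.6 kcal/mol. Zero-point energy is what vibrations hold even at absolute zero; no molecule is gained or lost here, so the correction reflects stiffer or softer vibrations, not more or fewer of them. Leaving the class aside and counting all 14,077 computed steps in which one molecule becomes another, none larger than 26 non-hydrogen atoms, the median correction is 0.0 kcal/mol, four in five from -0.9 kcal/mol to +1.8 kcal/mol; where no class is known, nothing is added to the electronic reaction energy; keep a margin of 1.8 kcal/mol. Set apart as this class, 90 counted steps show a median correction of +1.8 kcal/mol, with +1.1 kcal/mol to +2.8 kcal/mol for four in five; the step told here stands inside that range. To estimate the reaction energy with zero-point energy of a further step of this class, add 1.8 kcal/mol to its electronic reaction energy and allow 1.0 kcal/mol, as far as that range reaches from the median; neither margin says how accurate a reaction energy is at this level: each measures the spread of the correction. This step by the coarser rule: -30.4 kcal/mol unchanged, against -28.8 kcal/mol from the calculation, a gap of 1.6 kcal/mol, inside that rule's margin of 1.8 kcal/mol. With the class known, -30.4 kcal/mol plus 1.8 kcal/mol comes to -28.6 kcal/mol, which leaves 0.2 kcal/mol to the computed -28.8 kcal/mol, inside the class's margin of 1.0 kcal/mol; of the two the class's rule lands nearer.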